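A: On seeing `C[NH:1][C@H:8](C)/[N:5]=[CH:4]/N>>C[NH:1][C@H:4](N)/[N:5]=[CH:8]\C`, the forecaster thought of a shift of N1 from C8 to C4, across N5.

B: What do the drawn structures require?

A: N1-C4 forms and C8-N1 breaks. C4-N5 drops to a single bond and C8-N5 rises to a double bond. The reacting atoms N1, C8, N5 and C4 form a ring of four atoms at the transition state.

B: And what line did the forecaster take on the cost?

A: It reasoned that the lone pair of N1 would add to C4 while the lone pair on N5 would help expel N1 from C8. The forecaster thought the amino group on C4 would make that carbon less electrophilic and the attack dearer. The forecaster judged that a four-center shift should stay very costly even with the lone-pair help.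

B: What shape of saddle point did that lead to?

A: The forecaster reasoned that the geminal-diamine arrangement at C4 would stabilise the product and that the lost amidine conjugation would offset it. It expected a step close to thermoneutral. It also pictured both partial bonds as carbon-nitrogen bonds of similar character. The forecaster concluded that the transition state should be central and nearly symmetric. It guessed C8-N1 a touch shorter than N1-C4.

B: Now the calculation. How high is the climb?

A: The level is M06-2X/def2-TZVP//B3LYP-D3(BJ)/def2-SVP in the gas phase and the energies are given in electronic energy, unless something else is named; a barrier is counted from the minimum at the reactant end of the path. In the calculation, the barrier in electronic energy above the minimum at the reactant end of the path in the gas phase, always with the saddle point and the minima on both sides as optimised at B3LYP-D3(BJ)/def2-SVP, comes to 61.2 kcal/mol at B3LYP-D3(BJ)/def2-SVP, 60.4 kcal/mol at ωB97M-V/def2-TZVP and 62.0 kcal/mol at M06-2X/def2-TZVP. The blind forecast of 38.0 kcal/mol for the barrier in electronic energy above the minimum at the reactant end of the path at M06-2X/def2-TZVP//B3LYP-D3(BJ)/def2-SVP in the gas phase came out 24.0 kcal/mol too low.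

B: What does the saddle point look like?

A: The optimised structure carries a single imaginary frequency of 508i cm-1. For the breaking bond, the path opens with C8-N1 at 1.46 Å at the reactant end of the path, and the saddle point has C8-N1 at 1.84 Å at the transition state. The forecast of 1.97 Å for C8-N1 came out 0.13 Å too long, which counts as a hit.

B: And the forming bond, read from the other end of the path?

A: The product side has N1-C4 at 1.46 Å at the product end of the path, and the saddle point has N1-C4 at 1.69 Å at the transition state. The forecast of 2.03 Å for N1-C4 came out 0.34 Å too long. N1-C4 at the transition state, 1.69 Å, is shorter than C8-N1, 1.84 Å. The guess that C8-N1 would be the shorter of the two does not hold.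

B: Which of the two moves in the imaginary mode?

A: Of the stretching of the two forming and breaking bonds in the imaginary mode, C8-N1 makes up 84%.

B: What do the atoms carry on the way to the saddle point?

A: Charges are IAO charges and bond orders are Wiberg bond orders in the IAO basis, at B3LYP-D3(BJ)/def2-SVP. The migrating nitrogen starts with a charge of -0.40 e on N1 at the reactant end of the path and reaches a charge of -0.31 e on N1 at the transition state. The receiving carbon starts with a charge of 0.13 e on C4 at the reactant end of the path and reaches a charge of 0.23 e on C4 at the transition state. The carbon that N1 leaves starts with a charge of 0.11 e on C8 at the reactant end of the path and reaches a charge of 0.17 e on C8 at the transition state.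

B: And the bonds themselves?

A: The saddle point has an N1-C4 bond order of 0.70 and a C8-N1 bond order of 0.58. The two remaining bonds of the ring have a C4-N5 bond order of 1.13 and a C8-N5 bond order of 1.32. N1-C4 stands at 72% of its change in bond order, and C8-N1 stands at 43% of its change in bond order. Along the path N1-C4 changes before C8-N1, and along the path the bonds change in one stage.

B: So where on the path does the saddle point lie?

A: On average the two forming and breaking bonds stand at 57% of their change in bond order at the transition state. The blind forecast that the transition state would be central holds: the saddle point is central.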